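In `CC[C:5](=[O:3])/[C:4](C1CC1)=[C:7](/C)[O:9][C:6](C)=O>>CC/[C:5]([O:3][C:6](C)=O)=[C:4](\C1CC1)[C:7](C)=[O:9]` the bond to make is O3-C6 and the bond to break is O9-C6. C6 is the carbonyl carbon of the acetyl group; it keeps its methyl group and its own carbonyl oxygen on both sides of the arrow, and all that happens to it is a change of partner, from O9 to O3. Now walk along the reactant from one oxygen to the other. O3 is double-bonded to C5. C5 carries the ethyl group and is bonded to C4. C4 carries the cyclopropyl group and is double-bonded to C7. C7 carries a methyl group and O9, and O9 carries the acetyl group. So one end of the chain is a ketone and the other end is an enol ester, joined through C4. In the product the same chain runs the other way: O3 carries the acetyl group, C5-C4 is the double bond, and C7 with O9 is the ketone. Bond by bond: C5-C4 rises to a double bond, C7-O9 rises to a double bond, O3-C5 drops to a single bond, and C4-C7 drops to a single bond. Tally for the step: one bond forms, one breaks, four change order, and nothing enters or leaves, so reactant and product are isomers. Note the swap at the ends: in the reactant the ketone bears the ethyl group and the enol ester the methyl group, and in the product the ketone bears the methyl group and the enol ester the ethyl group. The cyclopropane ring, three carbons as drawn, stays on C4 throughout, and none of its bonds changes. Both structures have a defined double-bond geometry as drawn, at C4-C7 on the left and at C5-C4 on the right. On the way across, C6 has to pass from O9 to O3.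

Energies are electronic, at B3LYP-D3(BJ)/def2-SVP; the barrier is counted from the minimum at the reactant end of the path; each number in a solvent rests on single points at the gas-phase geometries and is set against the gas phase; 0.5 kcal/mol or less counts as about the same. The acetyl transfer has a barrier of 12.4 kcal/mol in the gas phase. For acetonitrile, the conductor-like model leaves the barrier unchanged to the tenth of a kcal/mol; SMD lowers it by 0.4 kcal/mol: both count as about the same as in the gas phase. For toluene, the conductor-like model leaves the barrier unchanged to the tenth of a kcal/mol; SMD lowers it by 0.3 kcal/mol: both count as about the same as in the gas phase. Between the two solvents in the conductor-like model the barrier differs by 0.0 kcal/mol, which counts as about the same. By charge is meant the IAO charge. The labelled atoms are O3, C5, C4, C7, O9 and C6 as drawn, the chain from O3 to O9 plus the acetyl carbon, and at them O3-C6 forms, O9-C6 breaks, C5-C4 and C7-O9 rise to double bonds, and O3-C5 and C4-C7 drop to single bonds. The labelled atoms bear 0.14 e more charge, whatever its sign, at the transition state than at the reactant end of the path. Of every 100 steps computed alike whose labelled atoms bear over 0.10 e more charge, signs aside, at the transition state, acetonitrile in the conductor-like model lowers the barrier in 62, leaves it about the same in 21 and raises it in 17: this step is one of the 21 with about the same barrier; in SMD acetonitrile leaves this step's barrier about the same.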